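`[H]/N=[C:9](/CC(=O)C=C)[N+:2]#[C-:5]`

C9 is an imine carbon that bears the isocyano group through N2 and a methylene group leading to a vinyl ketone, and the step reads `[H]/N=[C:9](/CC(=O)C=C)[N+:2]#[C-:5]>>[H]/N=[C:9](/CC(=O)C=C)[C:5]#[N:2]`. Sorted by what happens to the bonds, this step stands with steps that start from one molecule, from a public data set, recomputed alike, in which likewise a carbon-carbon bond forms and a carbon-nitrogen bond breaks. Membership goes by the changing bonds and by which of them share an atom, not by what else the molecule bears; the largest member has 10 non-hydrogen atoms. The reactant is an open-chain molecule, and the product is an isomer of it. Three atoms are bonded to C9: the imine nitrogen, through a double bond, with its one hydrogen; N2, through a single bond; and the methylene carbon, through a single bond. The methylene carbon leads on to the ketone carbonyl, whose carbon carries the vinyl group on its other side. N2 bears a formal positive charge and has two bonding partners, C9 and C5, with a triple bond to C5. C5 bears a formal negative charge and is a terminal atom, bonded to N2 alone. In this step C9-N2 breaks and C9-C5 forms. At the saddle point, C9, N2 and C5 make up a ring of three atoms. The product is a nitrile: C9 now bears the cyano group through the new bond to C5, N2 is the terminal atom, and neither atom carries a formal charge. Electronic energies in the gas phase, barriers from the minimum at the reactant end of the path; both levels on geometries from B3LYP-D3(BJ)/def2-SVP. This step's barrier reads 38.1 kcal/mol at B3LYP-D3(BJ)/def2-SVP and 32.9 kcal/mol at ωB97M-V/def2-TZVP, a move by -5.2 kcal/mol. That move has a median of +0.3 kcal/mol in its class (155 steps computed alike) and runs from -5.1 kcal/mol to +6.3 kcal/mol in eight of ten: this step lies under the lower end of that span. A small median move, +0.3 kcal/mol: the allowance is what to mind; what carries over to a next step computed alike is the barrier at B3LYP-D3(BJ)/def2-SVP plus the class's median, with an allowance of 6.0 kcal/mol, as an estimate of the barrier at ωB97M-V/def2-TZVP: the sum lay that near in eight of ten or more of the steps counted. Left as it stands, this step's 38.1 kcal/mol at B3LYP-D3(BJ)/def2-SVP lies 5.2 kcal/mol from its barrier at ωB97M-V/def2-TZVP; with the median added the sum reads 38.4 kcal/mol and misses by 5.5 kcal/mol: within the allowance; for this one step adding the median widens the miss; that allowance is the span's longer side from the median: a step can lie beyond the end nearer the median and within the allowance. The 155 steps counted include this step.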